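How high is the barrier of this step, and from where is it counted?

Let us read the drawing before anything else: `C/[CH:8]=[CH:1]/[CH:5]=[CH:7]/C.c1coc(C[CH:4]=[O:3])c1>>C[C@H:8]1[CH:1]=[CH:5][C@@H:7](C)[O:3][C@H:4]1Cc1ccco1`. C8 and C7 are the two ends of the diene chain, and each carries a methyl group. C4 is the aldehyde carbon, double-bonded to O3, and a methylene group links it to the furan ring. C8-C4 and C7-O3 form in the same step. C1-C5 rises to a double bond. C8-C1 drops to a single bond, C5-C7 drops to a single bond and C4-O3 drops to a single bond. The product holds a ring of six atoms, one of them oxygen.

As drawn, from left to right, this step is a hetero-Diels-Alder reaction of a diene with a heterodienophile.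

Before any calculation, what would the structures suggest? The forecaster reasoned that a saturated spacer would neither conjugate with the carbonyl nor withdraw electrons from it. It thought the two methyl groups would raise the diene only weakly in energy. The forecaster concluded that the diene's highest occupied orbital and the carbonyl's lowest unoccupied orbital would match poorly. It expected a barrier above that of an activated carbonyl or a carbon-carbon dienophile. The forecaster reasoned that swapping two pi bonds for two sigma bonds should release energy. It expected less release than in an all-carbon case, since it thought the carbonyl pi bond strong.

Now for the number itself. Unless something else is named, barriers are counted from the separated molecules and given in electronic energy, in the gas phase, at ωB97M-V/def2-TZVP//B3LYP-D3(BJ)/def2-SVP. The calculation gives a 22.3 kcal/mol barrier above the separated molecules, in electronic energy at ωB97M-V/def2-TZVP//B3LYP-D3(BJ)/def2-SVP in the gas phase. The blind forecast of 30.0 kcal/mol for the barrier in electronic energy above the separated molecules at ωB97M-V/def2-TZVP//B3LYP-D3(BJ)/def2-SVP in the gas phase came out 7.7 kcal/mol too high.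

Your second question concerns the zero of the count. The same saddle point can be reached from the complex, and then it stands as a 25.0 kcal/mol barrier above the complex of the two partners, in electronic energy at ωB97M-V/def2-TZVP//B3LYP-D3(BJ)/def2-SVP in the gas phase. Counted from the complex of the two partners the barrier in electronic energy at B3LYP-D3(BJ)/def2-SVP in the gas phase is 3.9 kcal/mol higher than counted from the separated molecules. The depth of the complex is no sharp number here: in a double-zeta basis close partners borrow each other's basis functions, and that lowers both the complex and the transition state by a few kcal/mol against the separated molecules.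

What happens when the method changes? Level after level on the same structures (the saddle point and the minima on both sides, from B3LYP-D3(BJ)/def2-SVP), the barrier in electronic energy above the separated molecules in the gas phase reads 18.3 kcal/mol at B3LYP-D3(BJ)/def2-SVP, 16.3 kcal/mol at PBE0-D3(BJ)/def2-SVP, 18.2 kcal/mol at PBE0-D3(BJ)/def2-TZVP, 21.2 kcal/mol at ωB97X-D/def2-SVP and 22.3 kcal/mol at ωB97M-V/def2-TZVP. Measured against the level of the geometry, from B3LYP-D3(BJ)/def2-SVP to PBE0-D3(BJ)/def2-SVP//B3LYP-D3(BJ)/def2-SVP the barrier, counted from the separated molecules, falls by 2.0 kcal/mol; both barriers are in electronic energy in the gas phase. Next, from B3LYP-D3(BJ)/def2-SVP to PBE0-D3(BJ)/def2-TZVP//B3LYP-D3(BJ)/def2-SVP the barrier, counted from the separated molecules, moves by 0.1 kcal/mol: the two values count as about the same; both barriers are in electronic energy in the gas phase. And from B3LYP-D3(BJ)/def2-SVP to ωB97X-D/def2-SVP//B3LYP-D3(BJ)/def2-SVP the barrier, counted from the separated molecules, rises by 2.9 kcal/mol; both barriers are in electronic energy in the gas phase.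

The medium comes last. At B3LYP-D3(BJ)/def2-SVP, in electronic energy, a conductor-like polarizable continuum model of acetonitrile in place of the gas phase moves the barrier, counted from the separated molecules, by 0.8 kcal/mol: the two values count as about the same. In turn, at B3LYP-D3(BJ)/def2-SVP, in electronic energy, the SMD (solvation model based on density) continuum model of acetonitrile in place of the gas phase raises the barrier, counted from the separated molecules, by 1.4 kcal/mol. Switching solvent, at B3LYP-D3(BJ)/def2-SVP, in electronic energy, a conductor-like polarizable continuum model of toluene in place of the gas phase moves the barrier, counted from the separated molecules, by 0.4 kcal/mol: the two values count as about the same. Lastly, at B3LYP-D3(BJ)/def2-SVP, in electronic energy, the SMD (solvation model based on density) continuum model of toluene in place of the gas phase raises the barrier, counted from the separated molecules, by 1.3 kcal/mol.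

Where does the step lead? The step reaches a reaction energy that comes to -21.6 kcal/mol between the minima at the two ends of the path, in electronic energy at ωB97M-V/def2-TZVP//B3LYP-D3(BJ)/def2-SVP in the gas phase. It shows a reaction energy that comes to -29.3 kcal/mol between the separate, relaxed molecules of the two sides, in electronic energy at ωB97M-V/def2-TZVP//B3LYP-D3(BJ)/def2-SVP in the gas phase. It also shows a reaction energy that comes to -18.4 kcal/mol between the minima at the two ends of the path, in electronic energy at B3LYP-D3(BJ)/def2-SVP in the gas phase. The blind forecast of -20.0 kcal/mol for the reaction energy in electronic energy between the separate, relaxed molecules of the two sides at ωB97M-V/def2-TZVP//B3LYP-D3(BJ)/def2-SVP in the gas phase came out 9.3 kcal/mol too high.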